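What stands on each side of this step, and which bonds are new?

Take the drawing first and look at the groups on the reacting atoms: `C[CH:7]=[N+:3]=[N-:6].C[C:1]#[C:2]c1ccccn1>>C[C@@H:7]1[N:3]=[N:6][C:2](c2ccccn2)=[C:1]1C`. The step drawn here, read from left to right, is a 1,3-dipolar cycloaddition of a diazo compound to an alkyne.

On the left stand two molecules. The diazo compound is a chain of C7, N3 and N6. C7 carries a methyl group and one hydrogen and is double-bonded to N3. N3 bears a formal positive charge, and the end atom N6 bears a formal negative charge. The alkyne has its triple bond between C1 and C2. C1 carries a methyl group. C2 carries a pyridine ring, attached through the ring carbon next to the ring nitrogen.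

On the right stands one neutral molecule with a ring of five atoms. Two bonds form: C7-C1 links the methyl-bearing carbon of the diazo compound to the methyl-bearing carbon of the alkyne, and N6-C2 links the end nitrogen to the pyridine-bearing carbon. These two new bonds close the ring. The step breaks no bond outright. C1-C2 drops to a double bond, and C7-N3 drops to a single bond. C7 now has four partners, namely its methyl group, its hydrogen, N3 and C1, and it is drawn as a stereocentre.

The two levels differ in how the energy is computed, not in the structures: the geometries are those of B3LYP-D3(BJ)/def2-SVP; each reaction energy is taken between the separate, relaxed molecules of the two sides; the energies are electronic, in the gas phase. At B3LYP-D3(BJ)/def2-SVP this step's reaction energy is -59.6 kcal/mol; at B3LYP-D3(BJ)/def2-TZVP it is -53.3 kcal/mol: the reaction energy shifts by +6.3 kcal/mol. For this class (479 counted steps), shifts run from +4.5 kcal/mol to +7.5 kcal/mol in eight cases of ten, with a median of +5.4 kcal/mol; among those counted, this step lies inside that span. Given a further step of the class, the class's rule gives that step's reaction energy at B3LYP-D3(BJ)/def2-TZVP as the one at B3LYP-D3(BJ)/def2-SVP plus 5.4 kcal/mol; 2.1 kcal/mol is the margin, that span's farthest reach from its median; it is the shift's spread that the margin measures: how near either level comes to the true value is another matter. This step by the rule: -59.6 kcal/mol plus 5.4 kcal/mol comes to -54.2 kcal/mol; the calculation at B3LYP-D3(BJ)/def2-TZVP has -53.3 kcal/mol; the two values lie 0.9 kcal/mol apart, inside the margin.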